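`C/[C:4](O)=[C:8](\N)[CH:7]=[O:9]`

One group is changed between the two reactions, and it stands on C7. In the hydrogen member, `C/[C:4](O)=[C:8](\N)[CH:7]=[O:9]`, C7 is the carbonyl carbon and bears a hydrogen; in the methyl member, `C[C:7](=[O:9])/[C:8](N)=[C:4](/C)O`, that same carbon bears a methyl group. All other atoms are alike. C4-C7 forms and C8-O9 forms, C4-C8 drops to a single bond, C7-O9 drops to a single bond, and the reacting atoms make a ring of four at the transition state. The varied group thus sits directly on an atom that takes up a new bond.

What has to be known? How high is each barrier, and how far apart are the two? Which of the two new bonds has come further in each member? What charge does C7 carry at the saddle point? Where does each step end?

A convention comes before any energy: energies are given in electronic energy at ωB97M-V/def2-TZVP//B3LYP-D3(BJ)/def2-SVP in the gas phase, unless something else is named, and a barrier is counted from the minimum at the reactant end of the path. For the two climbs the calculation finds that the barrier in electronic energy above the minimum at the reactant end of the path at ωB97M-V/def2-TZVP//B3LYP-D3(BJ)/def2-SVP in the gas phase for the hydrogen member, 78.2 kcal/mol, and that for the methyl member, 79.0 kcal/mol, are about the same. On the gap the calculation gives a plain statement: the barrier in electronic energy above the minimum at the reactant end of the path at ωB97M-V/def2-TZVP//B3LYP-D3(BJ)/def2-SVP in the gas phase of the methyl member and that of the hydrogen member lie 0.8 kcal/mol apart, which counts as about the same.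

Next come the transition states, and for them a second convention is needed: by bond order is meant the Wiberg bond order in the IAO basis, by charge the IAO charge, at B3LYP-D3(BJ)/def2-SVP. The methyl group stands on C7. C4-C7 is the bond to ask about at the start, held against C8-O9. The calculation finds that at the transition state of the hydrogen member, C4-C7 is further along than C8-O9. It also finds that C4-C7 is further along than C8-O9 at the transition state of the methyl member. Where along the path does the saddle point lie? By the calculation, the transition state is central in both members.

Now the charge on the substituted carbon itself: the calculation gives that the charge on C7 at the transition state of the methyl member, 0.23 e, is more positive than that at the transition state of the hydrogen member, 0.09 e. And the other reacting atoms, and the evenness of the bond changes? According to the calculation, the two members are about the same in the mean share of their change in bond order that the two forming bonds have made, the charge on C4, the charge on C8, the charge on O9 and the synchronicity, all at the transition state.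

There remains the question of where each step ends, and the calculation gives that the reaction energy in electronic energy between the minima at the two ends of the path at ωB97M-V/def2-TZVP//B3LYP-D3(BJ)/def2-SVP in the gas phase for the hydrogen member, 59.5 kcal/mol, and that for the methyl member, 60.3 kcal/mol, are about the same.

What do the climbs come to at the level of the geometries themselves? The calculation gives an 80.7 kcal/mol barrier in electronic energy above the minimum at the reactant end of the path at B3LYP-D3(BJ)/def2-SVP in the gas phase for the hydrogen member. It gives an 81.2 kcal/mol barrier in electronic energy above the minimum at the reactant end of the path at B3LYP-D3(BJ)/def2-SVP in the gas phase for the methyl member.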